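Begin with me at the reactant end of the path, before any bond has started to change. You have two separate molecules there, and the reaction as drawn is `Fc1ccc([C:2]#[N+:4][CH2-:9])cc1.C[C:3]#[C:8]c1ccco1>>C[C:3]1=[C:8](c2ccco2)[CH2:9][N:4]=[C:2]1c1ccc(F)cc1`. As drawn, from left to right, this step is a 1,3-dipolar cycloaddition of a nitrile ylide to an alkyne.

Take the ylide, `[CH2-:9][N+:4]#[C:2]c1ccc(F)cc1`. What does it carry? Its reacting atoms form a chain of three: C2, N4 and C9. C2 bears a benzene ring with a fluorine para to the point of attachment. N4 stands between the two carbons and has a formal positive charge. C9 is the methylene end, with two hydrogens and a formal negative charge.

Now the alkyne, `C[C:3]#[C:8]c1ccco1`. Its triple bond runs between C3 and C8. What sits on those two carbons? C3 bears a methyl group. C8 bears a furan ring, joined through the ring carbon next to the furan oxygen. Neither alkyne carbon carries a hydrogen.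

Which atoms meet? Read the labels in the product, `C[C:3]1=[C:8](c2ccco2)[CH2:9][N:4]=[C:2]1c1ccc(F)cc1`. The product holds a five-membered ring with one nitrogen in it. Walk round that ring and you pass C2, C3, C8, C9 and N4, and then you are back at C2. Two bonds form in this step, and none breaks. C2-C3 forms, a new bond between the ring-bearing end of the ylide and the methyl-bearing alkyne carbon. C9-C8 forms, a new bond between the methylene end and the furan-bearing carbon. C3-C8 is a triple bond in the alkyne and a double bond in the product, and C2-N4, drawn as a triple bond in the ylide, also becomes a double bond.

What stands on the two new bonds? C2-C3 has the fluorinated benzene ring on one end and the methyl group on the other. C9-C8 has two hydrogens on one end and the furan ring on the other. All these groups stay on their atoms in the product, and there N4 and C9 carry no formal charge.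

A bond's progress is the share made of its change in Wiberg bond order from end to end of the path; the energies, electronic, in the gas phase, at B3LYP-D3(BJ)/def2-SVP, count from the complex of the two partners. 13.8 kcal/mol is the barrier, -83.7 kcal/mol the reaction energy. At the saddle point C2-C3 measures 2.48 Å (bond order 0.21) and C9-C8 measures 2.49 Å (bond order 0.19). The 69 steps of its class, computed alike, have a median of 17% for how far the two forming bonds have come at the saddle point, and eight of ten lie between 15% and 20%; here it is 19% on the mean: this step lies at the upper edge of that span, within a point of its end. Cut in two at their median reaction energy, -89.7 kcal/mol, these steps part so: the more downhill half has its saddle points at a median of 16%, the other half at 19%: in this class the bonds have come less far at the saddle points of the more downhill steps; this step is of the less downhill half. Taken class by class, 154 classes computed alike: the classes' saddle points lie at a median of 26% in the third with the most downhill median reaction energies (-108.0 kcal/mol to -35.0 kcal/mol), 39% in the middle third, 51% in the third at the uphill end (-10.0 kcal/mol to +38.3 kcal/mol); this step's class, at -89.7 kcal/mol, belongs to the first third; for related steps textbooks know this direction, the more downhill the earlier the saddle point, as the Hammond postulate. Eight of ten or more of the steps of this step's class keep within 3 points of its median; allow for as much on a next step of the class; less far the more downhill that next step is.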